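Two bonds have to be made in `COC(=O)[N:2]=[N+:3]=[N-:9].COC(=O)CC[C:6]#[CH:7]>>COC(=O)CC[c:6]1[n:2](C(=O)OC)[n:3][n:9][cH:7]1`: N2-C6 and N9-C7. No bond is drawn as broken: N2, N3 and N9 stay joined as a chain, and C6 stays joined to C7. In the azide `COC(=O)[N:2]=[N+:3]=[N-:9]`, N2 carries the methoxycarbonyl group, N3 is the central nitrogen with a formal plus charge, and N9 is the terminal nitrogen with a formal minus charge. In the alkyne `[CH:7]#[C:6]CCC(=O)OC`, C7 is the terminal carbon and bears the hydrogen, while C6 bears the two-carbon chain that ends in the methyl ester. N2-C6 therefore joins the nitrogen with the methoxycarbonyl group to the substituted alkyne carbon, and N9-C7 joins the terminal nitrogen to the terminal carbon. In the product `COC(=O)CC[c:6]1[cH:7][n:9][n:3][n:2]1C(=O)OC`, these two new bonds close a ring of the atoms C6, N2, N3, N9 and C7, and the methoxycarbonyl group stays on N2 while the chain stays on C6.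

The step drawn here, read from left to right, is a 1,3-dipolar cycloaddition of an azide to an alkyne. The path has a single stage. Open at this stage are three matters: where on the path the transition state lies, how high it stands, and how far the bond changes have come there. Here the level is B3LYP-D3(BJ)/def2-SVP in the gas phase, energies are told in electronic energy and a barrier is measured from the complex of the two partners, save where something else is named. Charges are IAO charges and bond orders are Wiberg bond orders in the IAO basis.

The pairs to watch along the path are N2 with C6 and N9 with C7. In the calculation, at 1% of the stretch of the path in which the bonds change, the electronic energy at B3LYP-D3(BJ)/def2-SVP in the gas phase is 14.7 kcal/mol above the complex of the two partners, with N2-C6 at 2.49 Å (bond order 0.06), N9-C7 at 2.49 Å (0.07). Where does the transition state lie? The transition state lies at 30% of the stretch of the path in which the bonds change. What separates N2 from C6 and N9 from C7 at that point? At 30% of the stretch of the path in which the bonds change, the electronic energy at B3LYP-D3(BJ)/def2-SVP in the gas phase is 21.5 kcal/mol above the complex of the two partners, with N2-C6 at 2.25 Å (bond order 0.24), N9-C7 at 2.11 Å (0.33). How high is the barrier? The calculation finds a barrier of 21.5 kcal/mol above the complex of the two partners, in electronic energy at B3LYP-D3(BJ)/def2-SVP in the gas phase. Beside it stands a barrier of 25.8 kcal/mol above the complex of the two partners, in electronic energy at ωB97M-V/def2-TZVP//B3LYP-D3(BJ)/def2-SVP in the gas phase. How far have the bond changes come at the transition state? Judged by how far the bond changes have come at the transition state, 23% on average (under 40% early, over 60% late), the transition state is early; the per cent of the stretch says where it lies on the way, which is another measure.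

Look again at N2-C6 and N9-C7, the two new bonds of the ring. At 97% of the stretch of the path in which the bonds change, the electronic energy at B3LYP-D3(BJ)/def2-SVP in the gas phase is 45.4 kcal/mol below the complex of the two partners, with N2-C6 at 1.51 Å (bond order 1.08), N9-C7 at 1.39 Å (1.25). The path goes on beyond the point at 97% of that stretch: the energy there is still 14.5 kcal/mol above the minimum at the product end of the path. The step has a reaction energy that comes to -59.9 kcal/mol between the minima at the two ends of the path, in electronic energy at B3LYP-D3(BJ)/def2-SVP in the gas phase.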